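Student: What does the transition state look like when these two molecules meet, `COC(=O)[C:1](C)=[N+:9]=[N-:3].COC(=O)C[C:7]#[CH:5]>>COC(=O)C[C:7]1=[CH:5][C@@:1](C)(C(=O)OC)[N:9]=[N:3]1`, and how high is the barrier?

Tutor: The forecaster reasoned that the ester group on C1 would leave that carbon short of electrons. Let us set that thought beside the drawing and read the drawing slowly. As drawn, from left to right, this step is a 1,3-dipolar cycloaddition of a diazo compound to an alkyne. Here partner A is `COC(=O)[C:1](C)=[N+:9]=[N-:3]`, which bears C1, N3 and N9, and partner B is `[CH:5]#[C:7]CC(=O)OC`, which bears C5 and C7.

C1 carries a methyl group and an ester group. It is joined to N9, and N9 is joined to the end nitrogen N3. C5 is the terminal alkyne carbon with its hydrogen. C7 carries a methylene group, which bears the second ester group. Count the atoms: the diazo chain offers C1, N9 and N3 in a row and the alkyne offers C5 and C7, so a ring closes when the ends meet. Two bonds form, C1-C5 and N3-C7, and the product holds a five-membered ring of C1, C5, C7, N3 and N9. C1-N9 drops to a single bond, and C5-C7 drops to a double bond.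

Now back to the forecaster's line of thought. The forecaster expected the ester group on C1 to ease the barrier. It expected the methyl group on C1 to raise the barrier, and it expected a loss of conjugation, with the ester carbonyl group on C1 in the s-trans arrangement, to raise it too. It reasoned that the largest orbital coefficients would lie on the two carbon ends, so it expected C1-C5 to be the shorter forming bond at the transition state. N3-C7 should stay the longer one. The forecaster argued that an alkyne should be a poor partner here and that the reaction should be exothermic, so it concluded that the transition state would be early.

Hold on to those thoughts while we open the calculation, and let us take each question in turn. At the saddle point the optimised structure has a single imaginary frequency of 468i cm-1, and the path has a single stage.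

Begin with the contact between the two carbons. The transition state has a C1-C5 distance of 2.21 Å at the transition state. On that contact, the forecast of 2.25 Å for C1-C5 came out 0.04 Å too long, which counts as a hit. Next comes the contact between nitrogen and carbon, where the structure shows an N3-C7 distance of 2.28 Å. The forecast of 2.55 Å for N3-C7 came out 0.27 Å too long. To give those distances a scale, the path ends at a C1-C5 distance of 1.50 Å at the product end of the path and an N3-C7 distance of 1.44 Å. The motion over the saddle point involves both contacts: C1-C5 makes up 58% of the stretching of the two forming bonds in the imaginary mode, and N3-C7 makes up 42% of the stretching of the two forming bonds in the imaginary mode.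

How far have the bonds come? As for the measure of bonding, the bond orders are of Wiberg's kind, in the IAO basis and the charges are IAO charges, at B3LYP-D3(BJ)/def2-SVP. The forming bonds stand at a C1-C5 bond order of 0.31 at the transition state and an N3-C7 bond order of 0.26. The bonds already present in the partners show a C1-N9 bond order of 1.23, a C5-C7 bond order of 2.53 and an N9-N3 bond order of 2.29. C1-C5 has made 31% of its change in bond order, and N3-C7 has made 25% of its change in bond order. On average the two forming bonds stand at 28% of their change in bond order, alongside a synchronicity of 0.89 at the transition state. On the character of the whole structure, the blind forecast that the transition state would be early holds: this is an early transition state.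

That leaves the energy. The setting, unless another is named: electronic energy, ωB97M-V/def2-TZVP//B3LYP-D3(BJ)/def2-SVP, the gas phase, with a barrier measured from the separated molecules. The cost can be split between the partners: the 18.8 kcal/mol of electronic energy to distort partner A, the 9.4 kcal/mol of electronic energy to distort partner B and the electronic interaction energy of -15.8 kcal/mol between them add up to the barrier of 12.4 kcal/mol in electronic energy above the separated molecules at B3LYP-D3(BJ)/def2-SVP in the gas phase. Comparing the two partners, the electronic distortion energy of partner B at B3LYP-D3(BJ)/def2-SVP in the gas phase, 9.4 kcal/mol, is smaller than that of partner A, 18.8 kcal/mol. Over the whole step, the calculation has a reaction energy that comes to -52.0 kcal/mol between the separate, relaxed molecules of the two sides, in electronic energy at ωB97M-V/def2-TZVP//B3LYP-D3(BJ)/def2-SVP in the gas phase. The medium enters next. The barrier, counted from the separated molecules, rises by 2.8 kcal/mol on the way from the gas phase into a conductor-like polarizable continuum model of acetonitrile, at B3LYP-D3(BJ)/def2-SVP, in electronic energy. Now the height itself: keeping the structures of the saddle point and of the minima on both sides as B3LYP-D3(BJ)/def2-SVP gave them, the barrier in electronic energy above the separated molecules in the gas phase is 12.4 kcal/mol at B3LYP-D3(BJ)/def2-SVP, 17.1 kcal/mol at ωB97X-D/6-311+G(d,p), 16.1 kcal/mol at ωB97X-D/def2-SVP, 18.9 kcal/mol at ωB97X-D/def2-TZVP and 16.4 kcal/mol at ωB97M-V/def2-TZVP. The blind forecast of 19.0 kcal/mol for the barrier in electronic energy above the separated molecules at ωB97M-V/def2-TZVP//B3LYP-D3(BJ)/def2-SVP in the gas phase came out 2.6 kcal/mol too high.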